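Look at the reaction as drawn, and at what sits on each atom that reacts: `[cH:5]1[cH:3][n:6][n:4][cH:2][n:10]1.C[Si](C)(C)[C:11](C)=[CH2:8]>>C[Si](C)(C)[C@@:11]1(C)[C@H:2]2[N:4]=[N:6][C@H:3]([CH:5]=[N:10]2)[CH2:8]1`. On the alkene, C11 carries a trimethylsilyl group and a methyl group, while C8 at the other end carries two hydrogens. On the ring, C2 carries one hydrogen and stands between two nitrogens, N4 and N10. C3 also carries one hydrogen, and its neighbours are N6 and C5, a nitrogen and a carbon. What kind of ring is this? It has six members, three of them nitrogen: N4 and N6 are bonded to each other, and N10 stands apart from them, between C2 and C5.

Where does the alkene attach? Read the product. C2 now holds C11, and C3 now holds C8, so a bridge of two carbons spans the ring. How far apart are C2 and C3 in the ring? Count along either edge: three bonds by way of N4 and N6, three bonds by way of N10 and C5, so they stand opposite each other. The end with the trimethylsilyl and methyl groups goes to C2, the carbon between two nitrogens, and the end with two hydrogens goes to C3.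

What happens to the remaining bonds? C3-C8 forms and C2-C11 forms. C8-C11 drops to a single bond. N6-N4 rises to a double bond, and C5-N10 rises to a double bond. The product is a bicycle with C2 and C3 as bridgeheads, each bearing only single bonds. Its three bridges are the pair N4 and N6, the pair N10 and C5, and the pair C11 and C8. Every atom of both partners stays in the product. How high is the barrier to this addition?

Energies are electronic, at B3LYP-D3(BJ)/def2-SVP; the barrier is counted from the complex of the two partners; each number in a solvent rests on single points at the gas-phase geometries and is set against the gas phase; 0.5 kcal/mol or less counts as about the same. The calculation arrives at a barrier of 21.6 kcal/mol in the gas phase for this addition. For acetonitrile, the conductor-like model lowers the barrier by 0.7 kcal/mol; SMD lowers it by 0.3 kcal/mol: the second counts as about the same as in the gas phase. For toluene, the conductor-like model lowers the barrier by 0.3 kcal/mol; SMD raises it by 0.3 kcal/mol: both count as about the same as in the gas phase. In the conductor-like model the barrier comes out about the same in acetonitrile and in toluene: 0.4 kcal/mol apart. Charges are IAO charges. The labelled atoms are, as drawn, all the atoms of the nitrogen ring and both alkene carbons, and at them C3-C8 and C2-C11 form, C8-C11, C3-N6, N4-C2, C5-C3 and C2-N10 drop to single bonds, and N6-N4 and C5-N10 rise to double bonds. At the transition state the labelled atoms bear about as much charge, signs aside, as at the reactant end of the path. Take 100 steps computed alike whose labelled atoms bear about as much charge, signs aside, at the transition state: acetonitrile in the conductor-like model lowers the barrier in 48 of them, leaves it about the same in 35 and raises it in 17; this step is among the 48 with the lower barrier; in SMD acetonitrile leaves this step's barrier about the same.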